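On seeing `C#[C:6][CH2:4][C:1](C)(C)[C:5](C)=O>>C[C:1](C)=[CH2:4].C#[C:6][C:5](C)=O`, the forecaster pictured one fragmentation running through a ring of four reacting atoms.

What do the structures themselves settle? C1 is the quaternary carbon: it carries two methyl groups, the methylene carbon C4 and the carbonyl carbon C5. C4 is attached to C6, the inner carbon of the terminal alkyne. Reading the two sides against each other, C1-C5 breaks, C4-C6 breaks, C5-C6 forms, and C1-C4 rises to a double bond. The carbonyl carbon C5 thus changes partner, from C1 to C6.

What would such a change cost, and what would its saddle point look like? The forecaster judged a four-centre shift of this kind to be poorly set up for the orbitals. The forecaster reasoned that C5 would have to let go of C1 and reach C6 across a tight geometry while C4-C6 stretched. The forecaster expected weak, partly broken bonding all around the ring at the saddle point. The forecaster thought the carbonyl group and the two methyl groups on C1 would give some help, but that this help would weigh less than the cost of cleaving two carbon-carbon sigma bonds at once. The forecaster concluded with a figure for the barrier. The forecaster pictured the two breaking bonds and the forming bond as changed to a like degree at the saddle point. The forecaster guessed a length for each of C1-C5 and C5-C6. The forecaster concluded that balanced making and breaking would place the transition state centrally on the path.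

So what does the calculation say? Energies need a convention before they mean anything: the level is M06-2X/def2-TZVP//B3LYP-D3(BJ)/def2-SVP in the gas phase and the energies are given in electronic energy, unless something else is named; a barrier is counted from the minimum at the reactant end of the path. How high is the climb? With the saddle point and the minima on both sides kept as optimised at B3LYP-D3(BJ)/def2-SVP, the barrier in electronic energy above the minimum at the reactant end of the path in the gas phase comes to 87.1 kcal/mol at B3LYP-D3(BJ)/def2-SVP, 93.8 kcal/mol at ωB97M-V/def2-TZVP and 93.0 kcal/mol at M06-2X/def2-TZVP. The blind forecast of 60.0 kcal/mol for the barrier in electronic energy above the minimum at the reactant end of the path at M06-2X/def2-TZVP//B3LYP-D3(BJ)/def2-SVP in the gas phase came out 33.0 kcal/mol too low.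

Next, how stretched is each bond at the saddle point, and stretched from what? The path opens with C1-C5 measuring 1.55 Å at the reactant end of the path, and then comes C1-C5 measuring 1.88 Å at the transition state. The forecast of 2.10 Å for C1-C5 came out 0.22 Å too long.

The other bond that breaks needs the same two readings. The calculation has C4-C6 measuring 1.46 Å at the reactant end of the path, and then C4-C6 measuring 1.87 Å at the transition state. C1-C5 at the transition state, 1.88 Å, and C4-C6, 1.87 Å, are about the same.

What of the new bond, and what mark should it be held against? The path closes with C5-C6 measuring 1.46 Å at the product end of the path, and against that mark stands C5-C6 measuring 1.64 Å at the transition state. The forecast of 2.00 Å for C5-C6 came out 0.36 Å too long.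

Lengths say where the atoms stand; how much bonding remains needs another measure. The charges are IAO charges and the bond orders are of Wiberg's kind, in the IAO basis, at B3LYP-D3(BJ)/def2-SVP. The saddle point carries a bond order of 0.72 for C5-C6 at the transition state, with a bond order of 0.53 for C1-C5 and a bond order of 0.48 for C4-C6. The fourth side of the ring has a bond order of 1.18 for C1-C4. The bond order of C1-C5 at the transition state, 0.53, and that of C4-C6, 0.48, are about the same.

Has charge moved among these atoms? Each atom has to be read at both points. Beside a charge of 0.38 e on C5 at the reactant end of the path stands a charge of 0.34 e on C5 at the transition state. For the methylene carbon, a charge of -0.25 e on C4 at the reactant end of the path stands beside a charge of -0.15 e on C4 at the transition state. For the alkyne carbon, a charge of -0.03 e on C6 at the reactant end of the path stands beside a charge of -0.09 e on C6 at the transition state.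

How much of its road has each bond covered at the saddle point? C5-C6 has covered 69% of the way to its product bond order, and C1-C5 has covered 43% of the way to its product bond order. For the remaining bond, C4-C6 has covered 55% of the way to its product bond order. At the saddle point the bonds have thus changed less evenly than the forecaster pictured. The three forming and breaking bonds have made 56% of their change in bond order on average. At the transition state, C5-C6 is further along than C1-C5, and along the path C5-C6 changes before C1-C5. Along the path the bonds change in one stage.

Where, then, does the saddle point sit on the path? The blind forecast that the transition state would be central holds: the saddle point is central.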